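What happens in the step `c1coc([C:4]2=[CH:3][C@@H:2]([SiH3:8])[CH:7]=[CH:6]2)c1>>c1coc([C:4]2=[CH:6][C@H:7]([SiH3:8])[CH:2]=[CH:3]2)c1`, and how high is its barrier?

The silyl group sits on C2, the one carbon of the five-membered ring that has no double bond, and C2 also bears a hydrogen. Next to C2 stand C3 and C7, each with one hydrogen. C3 is double-bonded to C4 and C7 is double-bonded to C6, so the ring holds a diene that runs C3, C4, C6, C7, with C6-C4 as its middle single bond. C4 carries the furan ring, bound through the furan carbon next to the oxygen, and C6 carries a hydrogen.

On the product side the silyl group sits on C7, which is now the ring carbon with no double bond. C2 and C3 share a double bond, as do C4 and C6, and the furan ring stays on C4. The silyl group has therefore moved to the neighbouring ring carbon, and both ring double bonds have shifted one position along the ring. Si8-C7 forms and Si8-C2 breaks, so one silicon-carbon bond is exchanged for another. In the same step C2-C3 and C6-C4 rise to double bonds, while C7-C6 and C4-C3 drop to single bonds.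

Read atom by atom, the product has the connectivity of the reactant: one neighbour of the silyl-bearing carbon is double-bonded to the furan-bearing carbon, and the other neighbour belongs to the second double bond. The stereocentre as drawn has the opposite handedness, so reactant and product are mirror images of one another. The step turns one mirror-image form into the other, and what remains to ask is the height of the barrier on that path.

Energies are electronic, at B3LYP-D3(BJ)/def2-SVP; the barrier is counted from the minimum at the reactant end of the path; each number in a solvent rests on single points at the gas-phase geometries and is set against the gas phase; 0.5 kcal/mol or less counts as about the same.

For the passage of Si8 from C2 to C7, the calculation gives a barrier of 14.9 kcal/mol in the gas phase.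

Si8 is bound to the ring at both ends of the path, at C2 in the reactant and at C7 in the product.

The conductor-like model lowers the barrier by 0.4 kcal/mol in acetonitrile and lowers it by 0.2 kcal/mol in toluene: both count as about the same as in the gas phase.

The furan ring stands on C4 in both drawn structures.

SMD lowers the barrier by 0.4 kcal/mol in acetonitrile and lowers it by 0.1 kcal/mol in toluene: both count as about the same as in the gas phase.

For each solvent the two continuum models, the conductor-like one and SMD, give barriers within 0.5 kcal/mol of each other.

The charges are IAO charges.

The labelled atoms are the silicon Si8 and the five ring carbons C2, C3, C4, C6 and C7; at them Si8-C7 forms, Si8-C2 breaks, C2-C3 and C6-C4 rise to double bonds, and C7-C6 and C4-C3 drop to single bonds.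

At the transition state the labelled atoms bear about as much charge, signs aside, as at the reactant end of the path.

Take 100 steps computed alike whose labelled atoms bear about as much charge, signs aside, at the transition state: acetonitrile in the conductor-like model lowers the barrier in 51 of them, leaves it about the same in 33 and raises it in 16; this step is among the 33 with about the same barrier; in SMD acetonitrile leaves this step's barrier about the same.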